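`C/[CH:6]=[CH:4]\CO.FC(F)(F)[C:9](=[O:8])[O:5][OH:7]`

Which bonds have to be made and broken between C6, C4, O7, O5, O8 and H7? Read them off the reaction as drawn: `C/[CH:6]=[CH:4]\CO.FC(F)(F)[C:9](=[O:8])[O:5][OH:7]>>C[C@@H:6]1[C@H:4](CO)[O:7]1.FC(F)(F)[C:9]([OH:8])=[O:5]`. The step drawn here, read from left to right, is an epoxidation of an alkene by a peracid (the Prilezhaev reaction).

Take the two molecules on the left in turn. The one with the carbon-carbon double bond is a four-carbon allylic alcohol, and that double bond joins C6 and C4. What sits on those two atoms? C6 bears a methyl group and one hydrogen, C4 bears a hydroxymethyl group and one hydrogen, and the methyl and hydroxymethyl groups stand cis across the double bond. The hydroxyl group of the alcohol carries no label, and none of its bonds changes.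

The partner is trifluoroperacetic acid. Walk along its chain from the carbon end: C9 bears a trifluoromethyl group, a double bond to O8 and a single bond to O5. O5 is joined to O7, and O7 bears H7.

Now, what has to happen to O7? It is the oxygen that passes to the alkene. C6-O7 forms, and C4-O7 forms. For that, O7 gives up both of the bonds it has in the peracid: O7-O5 breaks, and O7-H7 breaks. And where does H7 end up? On the carbonyl oxygen of the same peracid, where H7-O8 forms.

Three further bonds change their order, and you can read each of them off the drawing. C6-C4 drops to a single bond. C9-O8 drops to a single bond. O5-C9 rises to a double bond.

What is new on the right? A three-membered ring of C6, C4 and O7, an epoxide, with the methyl group on C6 and the hydroxymethyl group on C4. Beside it stands trifluoroacetic acid, with O5 as its carbonyl oxygen and O8, bearing H7, as its hydroxyl oxygen.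

Counted from the separated molecules; in this class two molecules meet at the saddle point; all at B3LYP-D3(BJ)/def2-SVP, geometries and harmonic frequencies too, as ideal gases at 298.15 K and 1 atm each. From electronic to Gibbs free energy a barrier adds three changes: zero-point energy, thermal enthalpy, and entropy times minus the temperature. 2.7 kcal/mol in electronic energy, 14.2 kcal/mol in free energy: a correction of +11.5 kcal/mol. Two molecules become one unit at the saddle point, so free motion turns into vibration: the entropy term alone comes to +11.6 kcal/mol. In the 177 reactions counted for this class the median correction is +10.8 kcal/mol, four in five from +10.2 kcal/mol to +11.8 kcal/mol; here it lies inside that range. For a further reaction of the class: its electronic barrier plus 10.8 kcal/mol, margin 1.0 kcal/mol: enough in at least four of five counted reactions. Here: 13.5 kcal/mol by the sum, 14.2 kcal/mol by the calculation: 0.7 kcal/mol apart, inside the margin.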